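Look at what sits around the reacting atoms in `COB(OC)[C@H]1C[C@@H:7]2[N:6]=[N:2][C@H:1]1[CH:4]=[N:3]2>>COB(OC)[C@H]1C[CH:7]=[N:3][CH:4]=[CH:1]1.[N:2]#[N:6]`. The left side is a cage with two bridgehead carbons, C1 and C7, joined by three bridges of two atoms each. One bridge holds N2 and N6, doubly bonded to each other. A second holds C4 and N3, also doubly bonded to each other. The third holds two ring carbons: the one next to C1 carries a boron atom with two methoxy groups, and the one next to C7 is a plain methylene. What stands on the right? A six-membered ring with one nitrogen, beside a molecule of dinitrogen.

Which bonds must change to get you there? C1-N2 breaks and N6-C7 breaks. N2-N6 rises to a triple bond, and in the ring that remains, C1-C4 rises to a double bond, C7-N3 rises to a double bond and N3-C4 drops to a single bond. As drawn, from left to right, this step is a retro-Diels-Alder loss of dinitrogen from the bicyclic adduct of an azine and an alkene.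

Now you have three questions. How high is the saddle point between these two sides? How large is the reaction energy? And how far do those two numbers differ from level to level? The saddle point and the minima on both sides were optimised at B3LYP-D3(BJ)/def2-SVP, and each other level you meet here is a single point on those geometries.

What follows is electronic energy at B3LYP-D3(BJ)/def2-SVP in the gas phase wherever nothing else is named, with each barrier counted from the reactant at its lowest located minimum. For this step the calculation finds a barrier above the reactant at its lowest located minimum, in electronic energy at B3LYP-D3(BJ)/def2-SVP in the gas phase that comes to 8.3 kcal/mol. The two sides are separated by a reaction energy of -29.4 kcal/mol between the separate, relaxed molecules of the two sides, in electronic energy at B3LYP-D3(BJ)/def2-SVP in the gas phase.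

Which level comes next? Take the one whose name starts the same way, B3LYP/6-31G(d). On those geometries the calculation gives a barrier above the reactant at its lowest located minimum, in electronic energy at B3LYP/6-31G(d)//B3LYP-D3(BJ)/def2-SVP in the gas phase that comes to 7.7 kcal/mol. For the two sides you get a reaction energy of -31.8 kcal/mol between the separate, relaxed molecules of the two sides, in electronic energy at B3LYP/6-31G(d)//B3LYP-D3(BJ)/def2-SVP in the gas phase. Set against B3LYP-D3(BJ)/def2-SVP, B3LYP/6-31G(d)//B3LYP-D3(BJ)/def2-SVP moves the barrier, counted from the reactant at its lowest located minimum, by 0.6 kcal/mol, which counts as about the same, both in electronic energy in the gas phase.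

And with a name that starts differently? Take PBE0-D3(BJ)/def2-SVP. On the same geometries the calculation yields a barrier above the reactant at its lowest located minimum, in electronic energy at PBE0-D3(BJ)/def2-SVP//B3LYP-D3(BJ)/def2-SVP in the gas phase that comes to 11.9 kcal/mol. For the two sides you now have a reaction energy of -21.3 kcal/mol between the separate, relaxed molecules of the two sides, in electronic energy at PBE0-D3(BJ)/def2-SVP//B3LYP-D3(BJ)/def2-SVP in the gas phase. Set against B3LYP-D3(BJ)/def2-SVP, PBE0-D3(BJ)/def2-SVP//B3LYP-D3(BJ)/def2-SVP raises the barrier, counted from the reactant at its lowest located minimum, by 3.6 kcal/mol, both in electronic energy in the gas phase.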